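`O=C(C(F)(F)F)[C:6]1=[CH:3][C:4](=O)[C@H:9]1Cl`

Which bonds have to be made and broken among C4, C3, C6 and C9 in `O=C(C(F)(F)F)[C:6]1=[CH:3][C:4](=O)[C@H:9]1Cl>>O=C(C(F)(F)F)/[C:6]([CH:3]=[C:4]=O)=[CH:9]/Cl`, and what barrier does this step have?

As drawn, from left to right, this step is an electrocyclic ring opening of a cyclobutenone to a vinylketene.

The one bond that has to break is C4-C9, and no new sigma bond has to be made between these four carbons: the other three changes are changes of bond order along the chain that remains. C4-C3 rises to a double bond, C6-C9 rises to a double bond, and C3-C6 drops to a single bond.

The reactant is a ring of four carbon atoms. C4 is the ring's carbonyl carbon: it bears the ketone oxygen and is bonded to C3 and C9. C3 bears one hydrogen and is joined to C6 by the ring's double bond. C6 carries the trifluoroacetyl group, a ketone outside the ring whose carbonyl carbon holds the trifluoromethyl group, and it is also bonded to C9. C9 is the saturated carbon of the ring, a stereocentre with one hydrogen and one chlorine.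

In the product the ring is gone and the stereocentre with it. C4 and its oxygen now form the ketene end of an open chain, with C3 still bearing its hydrogen. C9 is now an alkene carbon bearing hydrogen and chlorine, and as drawn the chlorine stands on the same side of C6-C9 as C3, opposite the trifluoroacetyl group.

Gas phase, electronic energies, barriers from the reactant at its lowest located minimum; the geometries come from B3LYP-D3(BJ)/def2-SVP. The barrier of this step: 31.4 kcal/mol at B3LYP/def2-SVP; 30.7 kcal/mol at B3LYP-D3(BJ)/def2-SVP; the move, -0.7 kcal/mol. Over 578 steps of the class, computed alike, that change has a median of -0.5 kcal/mol; its middle eight tenths run from -1.3 kcal/mol to +0.1 kcal/mol: this step lies inside that span. Between B3LYP/def2-SVP and B3LYP-D3(BJ)/def2-SVP the class's median move is small, -0.5 kcal/mol: on a next step of this class computed alike it is the allowance that counts: 0.8 kcal/mol around the barrier at B3LYP/def2-SVP with the median added, as in eight of ten or more of these steps. This step's own sum, 30.9 kcal/mol, misses its barrier at B3LYP-D3(BJ)/def2-SVP by 0.2 kcal/mol: within the allowance.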